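`O=[C:2]=[CH2:8].ClC=[C:3]=[O:5]`

Which bonds have to be made and which undone among C2, C3, C8 and O5 in `O=[C:2]=[CH2:8].ClC=[C:3]=[O:5]>>O=[C:2]1[CH2:8]/[C:3](=C/Cl)[O:5]1`? The step drawn here, read from left to right, is a [2+2] cycloaddition of two ketenes to a 4-alkylidene beta-lactone (the diketene type).

The new bonds are C8-C3 and C2-O5. C8-C2 drops to a single bond, and C3-O5 drops to a single bond.

What are the two molecules on the left? One is the unsubstituted ketene: C2 is its central carbon, doubly bonded to an oxygen and to C8, a methylene end. The other is chloroketene: C3 is its central carbon, doubly bonded to O5 and to a carbon that bears one chlorine and one hydrogen.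

What stands on the right? The product is one molecule with a four-membered ring. In it, C2 is a carbonyl carbon with its oxygen outside the ring, C8 is a methylene carbon between C2 and C3, and O5 is the ring oxygen. C3 bears an exocyclic double bond to the chlorine-bearing carbon.

Each reaction energy is taken between the separate, relaxed molecules of the two sides; all energies are electronic energies in the gas phase; the geometries come from B3LYP-D3(BJ)/def2-SVP and stay the same at both levels. At B3LYP-D3(BJ)/def2-SVP this step's reaction energy is -32.7 kcal/mol; at B3LYP-D3(BJ)/def2-TZVP it is -27.0 kcal/mol, a shift of +5.7 kcal/mol. In this class, with 134 steps counted, the median shift is +6.4 kcal/mol, with eight of ten between +5.9 kcal/mol and +7.2 kcal/mol; this step is not among those counted; it lies under that span. For a further step in this class, the reaction energy at B3LYP-D3(BJ)/def2-TZVP is estimated as the one at B3LYP-D3(BJ)/def2-SVP plus 6.4 kcal/mol; the margin is 0.8 kcal/mol (how far the span above reaches from its median); the margin tells how well the one level can stand in for the other in this class, not how accurate either is. This step by the rule: -32.7 kcal/mol plus 6.4 kcal/mol comes to -26.3 kcal/mol; at B3LYP-D3(BJ)/def2-TZVP the calculation gives -27.0 kcal/mol, a gap of 0.7 kcal/mol, inside the margin; a step beyond the span's end nearer the median can still lie inside the margin, which is the span's longer side. On the same geometries the more reliable ωB97M-V/def2-TZVP gives this step a reaction energy of -32.7 kcal/mol.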